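`C1C[C:1](=[CH2:3])[C:4]1=[CH2:6].C[CH:5]=[S:8]`

How high is the barrier of this step, and which numbers can stand for one and the same saddle point?

The ring in which the bonds change holds six atoms, C3, C1, C4, C6, C5 and S8, in the reaction `C1C[C:1](=[CH2:3])[C:4]1=[CH2:6].C[CH:5]=[S:8]>>C[C@@H:5]1[CH2:6][C:4]2=[C:1](CC2)[CH2:3][S:8]1`. Ring atoms C3, C1, C4 and C6 come from the diene, C5 and S8 come from the thiocarbonyl compound, and C5 carries a methyl group. C6-C5 and C3-S8 are the two new bonds. C4-C1 rises to a double bond. C1-C3 drops to a single bond, C6-C4 drops to a single bond, and C5-S8 drops to a single bond. The transition state is exo, with the methyl group as the reference. The step drawn here, read from left to right, is a hetero-Diels-Alder reaction of a diene with a thiocarbonyl compound.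

How high does the saddle point lie above the start? How does that number move from one kind of energy to the next, and how far does it move when the zero of the count changes?

Throughout, the level is ωB97M-V/def2-TZVP//B3LYP-D3(BJ)/def2-SVP in the gas phase, the energies are given in electronic energy and a barrier is counted from the separated molecules, unless something else is named. The calculation assigns the step a barrier of 10.0 kcal/mol in electronic energy above the separated molecules at ωB97M-V/def2-TZVP//B3LYP-D3(BJ)/def2-SVP in the gas phase. Zero-point energy is the vibrational energy that a molecule retains in its ground state. With this term the step has a barrier of 11.9 kcal/mol in electronic energy with zero-point energy above the separated molecules at ωB97M-V/def2-TZVP//B3LYP-D3(BJ)/def2-SVP in the gas phase. Next on the ladder is a barrier of 11.1 kcal/mol in enthalpy above the separated molecules at ωB97M-V/def2-TZVP//B3LYP-D3(BJ)/def2-SVP in the gas phase. The ladder goes on to a barrier of 24.5 kcal/mol in free energy (harmonic, 1 atm) above the separated molecules at ωB97M-V/def2-TZVP//B3LYP-D3(BJ)/def2-SVP in the gas phase. The treatment of the low modes then leads to a barrier of 24.6 kcal/mol in free energy (low modes after Grimme, 1 atm) above the separated molecules at ωB97M-V/def2-TZVP//B3LYP-D3(BJ)/def2-SVP in the gas phase. A change of standard state brings a barrier of 22.6 kcal/mol in free energy (harmonic, 1 M) above the separated molecules at ωB97M-V/def2-TZVP//B3LYP-D3(BJ)/def2-SVP in the gas phase. With the low modes treated as before, the same change brings a barrier of 22.8 kcal/mol in free energy (low modes after Grimme, 1 M) above the separated molecules at ωB97M-V/def2-TZVP//B3LYP-D3(BJ)/def2-SVP in the gas phase.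

All of these count from the separated molecules. The two partners also form a complex at the reactant end of the path, and that minimum is a zero of its own. From it, the step has a barrier of 13.9 kcal/mol in electronic energy above the complex of the two partners at ωB97M-V/def2-TZVP//B3LYP-D3(BJ)/def2-SVP in the gas phase. The zero-point count from the same minimum comes to a barrier of 15.2 kcal/mol in electronic energy with zero-point energy above the complex of the two partners at ωB97M-V/def2-TZVP//B3LYP-D3(BJ)/def2-SVP in the gas phase. Enthalpy from there gives a barrier of 13.8 kcal/mol in enthalpy above the complex of the two partners at ωB97M-V/def2-TZVP//B3LYP-D3(BJ)/def2-SVP in the gas phase. The free-energy count from this minimum comes to a barrier of 18.6 kcal/mol in free energy (harmonic, 1 atm) above the complex of the two partners at ωB97M-V/def2-TZVP//B3LYP-D3(BJ)/def2-SVP in the gas phase. With the low modes treated after Grimme, the count from the complex comes to a barrier of 17.2 kcal/mol in free energy (low modes after Grimme, 1 atm) above the complex of the two partners at ωB97M-V/def2-TZVP//B3LYP-D3(BJ)/def2-SVP in the gas phase.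

How far apart do the two zeros lie? Counted from the complex of the two partners the barrier in electronic energy at B3LYP-D3(BJ)/def2-SVP in the gas phase is 5.8 kcal/mol higher than counted from the separated molecules. Keep basis-set superposition in mind: with a double-zeta basis, partners that sit close use each other's basis functions, so the complex and the saddle point both come out a few kcal/mol too low relative to the separated molecules.

In the product, C4-C1 is the double bond shared by a four-membered ring and a six-membered ring that holds S8. The step has a reaction energy that comes to -39.5 kcal/mol in electronic energy between the minima at the two ends of the path at ωB97M-V/def2-TZVP//B3LYP-D3(BJ)/def2-SVP in the gas phase. The same step has a reaction energy that comes to -34.9 kcal/mol in electronic energy between the minima at the two ends of the path at B3LYP-D3(BJ)/def2-SVP in the gas phase.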